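`COC(=O)[N-:1][N+:7](C)=[CH2:2].CN(C)[CH:5]=[CH2:9]`

What happens to C2-C5, N1-C9, C2-N7 and C5-C9 in `COC(=O)[N-:1][N+:7](C)=[CH2:2].CN(C)[CH:5]=[CH2:9]>>COC(=O)[N:1]1[N:7](C)[CH2:2][C@H:5](N(C)C)[CH2:9]1`?

The step drawn here, read from left to right, is a 1,3-dipolar cycloaddition of an azomethine imine to an alkene.

What does the first molecule bring to the reacting atoms? In `[CH2:2]=[N+:7](C)[N-:1]C(=O)OC`, N1 carries a formal negative charge and a methoxycarbonyl group. It is bonded to N7, which carries a formal positive charge and a methyl group. N7 is double-bonded to C2, a methylene end.

What does the second molecule bring? In `[CH2:9]=[CH:5]N(C)C`, C5 holds a dimethylamino group and one hydrogen, and it is double-bonded to C9, a methylene end.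

Which bonds change? Two bonds form: C2-C5 joins the methylene end of the first molecule to the amino-bearing carbon of the second, and N1-C9 joins the negatively charged nitrogen to the other alkene carbon. C2-N7 drops to a single bond. C5-C9 drops to a single bond.

What is the product? `COC(=O)[N:1]1[CH2:9][C@@H:5](N(C)C)[CH2:2][N:7]1C` is a five-membered ring of N1, N7, C2, C5 and C9, drawn with both formal charges gone. C5 is a stereocentre as drawn.

Nothing was optimised in a solvent model: the gas-phase geometries are kept, and the energy in such a model is computed on them as they are; the barriers told here are electronic energies, all at B3LYP-D3(BJ)/def2-SVP; a barrier is counted from the separated molecules. In the gas phase this step's barrier is 8.0 kcal/mol; in a conductor-like polarizable continuum model of acetonitrile it is 13.1 kcal/mol, a shift of +5.1 kcal/mol with the change of medium. Across the 221 steps counted in this class, the shift of the barrier has +3.0 kcal/mol as its median and +1.4 kcal/mol to +5.1 kcal/mol as the span of eight in ten; this step is one of the counted; it lies at the upper edge of that span. Where a further step of this class comes in, add 3.0 kcal/mol to its barrier in the gas phase to estimate the one in the conductor-like model of acetonitrile; the margin on that is 2.1 kcal/mol (so far does the span reach from its median); the margin is on the shift alone, not on how true the continuum model is; more than half of the median shift is margin here (2.1 kcal/mol of 3.0 kcal/mol): the direction carries to a further step, the size much less so. This step's barrier by the rule is 8.0 kcal/mol plus 3.0 kcal/mol, which is 11.0 kcal/mol; the calculation in the conductor-like model of acetonitrile gives 13.1 kcal/mol, so that 2.1 kcal/mol lies between the two, inside the margin; the barrier in the gas phase, left as it is, lies 5.1 kcal/mol from the value computed in the conductor-like model of acetonitrile.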